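Methoxy member: `C[C:4](C)=[S+:8][O-:2].CO/[CH:9]=[CH:6]/C=O>>CO[C@H:9]1[C:4](C)(C)[S:8][O:2][C@@H:6]1C=O`. Trifluoromethyl member: `C[C:4](C)=[S+:8][O-:2].O=C/[CH:6]=[CH:9]/C(F)(F)F>>C[C:4]1(C)[S:8][O:2][C@H:6](C=O)[C@H:9]1C(F)(F)F`. The pair shown is made of two reactions of a single class: from left to right as drawn, a 1,3-dipolar cycloaddition of a sulfine (a thiocarbonyl oxide) to an alkene each time.

Common to both reactions: the left-hand side holds the same sulfine, where C4 carries two methyl groups and a double bond to S8, and S8 carries O2, with a positive formal charge on S8 and a negative one on O2. Beside it stands an alkene with the double bond C9-C6 and a formyl group on C6. The right-hand side is one uncharged molecule, a five-membered ring running C4, S8, O2, C6, C9 and back to C4. Two bonds form: C4-C9 and O2-C6. C4-S8 drops to a single bond, and C9-C6 drops to a single bond. Every pair of atoms joined on the left stays joined on the right, so nothing is cut outright.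

The one changed group stands on C9. In the methoxy member it is a methoxy group, attached through its oxygen; in the trifluoromethyl member it is a trifluoromethyl group, attached through its carbon. Note for later: that puts the group directly on an atom whose bonds change, on both sides. On the left C9 is an alkene carbon, on the right a ring carbon.

Both reaction energies are defined alike: the difference between the separate, relaxed molecules of the two sides, with the left-hand side subtracted; structures are not part of the comparison: reactants and products are the gas-phase ones in both media; two reaction energies within 1.0 kcal/mol of each other are too close to call; otherwise the more negative one is named as the lower; the level B3LYP-D3(BJ)/def2-SVP and electronic energy are common to the four reaction energies. The methoxy member's reaction energy in the gas phase amounts to -27.5 kcal/mol, the trifluoromethyl member's to -38.7 kcal/mol, so that the trifluoromethyl member lies 11.2 kcal/mol lower. For the reaction energy in a conductor-like polarizable continuum model of toluene the calculation returns -23.9 kcal/mol for the methoxy member and -35.9 kcal/mol for the trifluoromethyl member; the difference comes to 12.0 kcal/mol, and the lower value belongs to the trifluoromethyl member. Subtracting the methoxy member's reaction energy from the trifluoromethyl member's gives the energy of a formal exchange: the trifluoromethyl member's reaction forwards, the methoxy member's backwards. The methoxy member's reaction energy shifts by +3.6 kcal/mol between the gas phase and the conductor-like model of toluene; the trifluoromethyl member's shifts by +2.8 kcal/mol; that takes the difference from -11.2 kcal/mol to -12.0 kcal/mol: a change of 0.8 kcal/mol. In this class, where 480 pairs of 376 reactions are counted, a pair's difference changes by a median of 0.3 kcal/mol, against 1.8 kcal/mol for a reaction energy alone, both as sizes; in eight pairs out of ten the change is 0.5 kcal/mol or less; for the 374 pairs that can be ranked in the gas phase, the ranking in the conductor-like model of toluene is the same in 364, reversed in none and too close to call in 10; that count includes this pair. Looking ahead to the next pair of this class, the difference in the conductor-like model of toluene can be put equal to the one in the gas phase, a rule that is off by 0.5 kcal/mol or less eight times out of ten; of the 374 ranked pairs the ranking survives in 364; single reaction energies are shifted at least twice as much, 1.8 kcal/mol against 0.3 kcal/mol in the median; whether the continuum model is right in itself, these counts do not say. Held against that rule, this pair's difference changes by 0.8 kcal/mol, outside the rule's 0.5 kcal/mol; the trifluoromethyl member stays the lower member, in the gas phase and in the conductor-like model of toluene.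

How often such an estimate holds was counted on some computed cases of the class; for further cases it may hold less often.

A basis as small as def2-SVP describes oxidised sulfur poorly. B3LYP-D3(BJ)/def2-SVP puts the gas-phase reaction energies too low: on the same geometries ωB97M-V/def2-TZVP gives -21.8 kcal/mol for the methoxy member and -31.4 kcal/mol for the trifluoromethyl member.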